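Bonds to account for in `C1COC([C:7]2=[CH:6][C@@H:9]3CC[C@H:4]2[C:2]3=[O:8])O1>>[O+:8]#[C-:2].C1COC([C:7]2=[CH:4]CC[CH:9]=[CH:6]2)O1`: C9-C2 and C4-C2 break, and no bond joins a pair of atoms that were apart on the left.

The step drawn here, read from left to right, is a cheletropic loss of carbon monoxide from a cyclic ketone to a diene.

Left side, one molecule: a bridged bicyclic ketone. C9 and C4 are the bridgeheads, and three bridges run between them: C2 alone, carrying O8 as its carbonyl oxygen; C6 and C7, joined by a double bond; and two methylene carbons, one bonded to C9 and the other to C4. Right side, two molecules. One is carbon monoxide, made of C2 and O8, with C2-O8 drawn triple where the ketone has it double. The other is a six-membered carbocycle, the ring of C9, C6, C7, C4 and the two methylene carbons. In it C9-C6 rises to a double bond, C7-C4 rises to a double bond, and C6-C7 drops to a single bond. At the reacting atoms, C9, C4 and C6 each carry one hydrogen. C7 carries a dioxolane ring, two oxygens and two methylene carbons around a carbon bonded directly to C7.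

All energies are electronic energies in the gas phase; a reaction energy is the difference between the separate, relaxed molecules of the two sides; the two levels differ in how the energy is computed, not in the structures: the geometries are those of B3LYP-D3(BJ)/def2-SVP. This step's reaction energy reads 5.1 kcal/mol at M06-2X/def2-TZVP and 7.5 kcal/mol at ωB97M-V/def2-TZVP: the reaction energy shifts by +2.4 kcal/mol. In this class, with 454 steps counted, the median shift is +1.8 kcal/mol and eight of ten fall between +1.0 kcal/mol and +2.6 kcal/mol; this step is among those counted and lies inside that span. With a further step of this class in hand, its reaction energy at M06-2X/def2-TZVP plus 1.8 kcal/mol stands for the one at ωB97M-V/def2-TZVP, with a margin of 0.8 kcal/mol, that span's farthest reach from its median; what the margin covers is the shift's spread among the counted steps, not the error of either level. Worked on this step, 5.1 kcal/mol plus 1.8 kcal/mol makes 6.9 kcal/mol, against 7.5 kcal/mol at ωB97M-V/def2-TZVP; the difference, 0.6 kcal/mol, is inside the margin.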